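In `CC(=O)[C@:3]1([Se@@:1](C)=[O:7])CCCC[CH2:8]1>>CC(=O)[C:3]1=[CH:8]CCCC1.C[Se:1][OH:7]`, H8-O7 forms, H8-C8 breaks and C3-Se1 breaks. As drawn, from left to right, this step is a selenoxide syn elimination. The reactant `CC(=O)C1([Se@@](C)=O)CCCCC1` is a cyclohexane ring in which C3 carries two substituents: an acetyl group and the selenium atom Se1, which bears a methyl group and is joined by a double bond to the oxygen O7. C8 is the ring carbon next to C3, and H8 is one of its two hydrogens. H8 passes from C8 to O7, and Se1 leaves C3. C8-C3 rises to a double bond, and Se1-O7 drops to a single bond. One product, `CC(=O)[C:3]1=[CH:8]CCCC1`, is a cyclohexene with the acetyl group on C3 and one hydrogen on C8. The other, `C[Se:1][OH:7]`, has Se1 bonded to the methyl group and to O7, and O7 bonded to the former H8. At the saddle point the reacting atoms Se1, O7, H8, C8 and C3 form a ring of five atoms, and the shape is s-cis: the oxygen of the acetyl carbonyl group lies on the same side of its bond to C3 as the forming double bond C8-C3. Barriers are told in electronic energy, at B3LYP-D3(BJ)/def2-SVP; each barrier stands above the reactant at its lowest located minimum; a solvent model enters by single points alone, on the geometries optimised in the gas phase. This step has a barrier of 17.7 kcal/mol in the gas phase and one of 18.6 kcal/mol in a conductor-like polarizable continuum model of toluene, a shift of +0.9 kcal/mol with the change of medium. Across the 134 steps counted in this class, the median shift of the barrier is +1.1 kcal/mol; eight of ten lie between +0.4 kcal/mol and +1.5 kcal/mol; this step, itself counted, lies within that span. As for a further step of this class, to get the barrier in the conductor-like model of toluene, add 1.1 kcal/mol to the one in the gas phase, plus or minus 0.7 kcal/mol, the span's greatest distance from the median; the margin is as wide as the shift scatters in the class and says nothing of a model's accuracy; with 0.7 kcal/mol of margin on 1.1 kcal/mol, eight cases of ten share the sign of the shift, while its size runs from +0.4 kcal/mol to +1.5 kcal/mol. Carried out on this step, the rule gives 17.7 kcal/mol plus 1.1 kcal/mol, that is 18.8 kcal/mol; the barrier computed in the conductor-like model of toluene is 18.6 kcal/mol; the two lie 0.2 kcal/mol apart, inside the margin; the barrier in the gas phase, left as it is, lies 0.9 kcal/mol from the value computed in the conductor-like model of toluene. This step's gas-phase barrier is better taken from ωB97M-V/def2-TZVP, which on the same geometries gives 28.4 kcal/mol.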